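Student: In `C[C:4]1=[C:3](c2cccc(C#N)c2)[N:5](C)[C:2](=[O:9])[C:7]1=O>>C[C:4](/[C:3](c1cccc(C#N)c1)=[N:5]/C)=[C:7]=O.[C-:2]#[O+:9]`, do N5-C2 and C2-C7 both have to break, and which bonds are made?

Tutor: Yes, N5-C2 and C2-C7 both break, and both of these bonds end at C2. The drawn structures join no new pair of atoms, and what is made is bond order between atoms that are already neighbours.

The step drawn here, read from left to right, is a loss of carbon monoxide from a pyrrole-2,3-dione to an imidoylketene.

The reactant is `C[C:4]1=[C:3](c2cccc(C#N)c2)[N:5](C)[C:2](=[O:9])[C:7]1=O`. Its ring has five atoms: N5, C2, C7, C4 and C3. N5 carries a methyl group and is bonded to C2 and C3. C2 is a ring carbonyl carbon, double-bonded to O9. C7 is the adjacent ring carbonyl carbon, with its own oxygen, and it is bonded to C2 and C4. C4 carries a methyl group and is double-bonded to C3. C3 carries a phenyl ring with a cyano group in the meta position.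

Once its two bonds have broken, C2 departs with O9 as carbon monoxide, `[C-:2]#[O+:9]`. C2-O9 rises to a triple bond, with a formal negative charge on C2 and a formal positive charge on O9. The five-membered ring is gone, and the other product is the open chain `C/[N:5]=[C:3](/[C:4](C)=[C:7]=O)c1cccc(C#N)c1`. In it, N5-C3 rises to a double bond, which makes an imine, with the methyl group on N5 and the aryl ring on C3. C4-C3 drops to a single bond. C7-C4 rises to a double bond, which makes a ketene, with the methyl group on C4 and the oxygen on C7.

Counted from the reactant at its lowest located minimum: electronic energies, gas phase, geometries from B3LYP-D3(BJ)/def2-SVP throughout. This step's barrier reads 50.5 kcal/mol at B3LYP/def2-SVP and 49.9 kcal/mol at B3LYP-D3(BJ)/def2-SVP, a move by -0.6 kcal/mol. Eight of ten of the 125 steps of its class computed alike show a move between -1.1 kcal/mol and -0.2 kcal/mol, with a median of -0.6 kcal/mol: this step lies inside that span. A next step of this class computed alike: its barrier at B3LYP/def2-SVP plus the class's median, give or take 0.5 kcal/mol, is what to expect at B3LYP-D3(BJ)/def2-SVP: it held in eight of ten or more of these steps. For this step the sum is 49.9 kcal/mol and the barrier at B3LYP-D3(BJ)/def2-SVP 49.9 kcal/mol: 0.0 kcal/mol apart, within the allowance; with nothing added the two barriers lie 0.6 kcal/mol apart; this step is itself among the 125 steps counted.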